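The question is how high the barrier of the step `CC[C:7](=[C:10]=[O:6])[C:9](C)=[O:3].FC(F)(F)[CH:5]=[O:1]>>CC[C:7]1=[C:9](C)[O:3][C@@H:5](C(F)(F)F)[O:1][C:10]1=[O:6]` stands and what its transition state looks like. The forecaster could see the structures, which bonds change, the level of theory, the medium and what was asked; it could see no number from the calculation. As drawn, from left to right, this step is a [4+2] cycloaddition of an alpha-oxoketene with a carbonyl compound to a 1,3-dioxin-4-one. Partner A is `CC[C:7](=[C:10]=[O:6])[C:9](C)=[O:3]`, which bears O3, O6, C7, C9 and C10, and partner B is `[O:1]=[CH:5]C(F)(F)F`, which bears O1 and C5.

In partner A, O3 is double-bonded to C9, C9 is joined to C7, and C7 is double-bonded to C10, which is double-bonded to O6. C7 carries an ethyl group and C9 a methyl group. In partner B, C5 is double-bonded to O1 and carries the trifluoromethyl group. O3-C5 and C10-O1 are the two new bonds, and they close a six-membered ring of O3, C9, C7, C10, O1 and C5. In the drawn product, O3-C9, C7-C10 and C5-O1 each drop to a single bond, and C9-C7 rises to a double bond.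

The forecaster reasoned that C10 would be strongly electrophilic and that O1 would be the nucleophilic end of partner B. The forecaster expected C10-O1 to be well advanced at the transition state and O3-C5 to lag behind. The forecaster thought that the trifluoromethyl group would make C5 a better electrophile and would shorten O3-C5 somewhat. It reasoned that the same group would dampen the donor ability of O1, so that the barrier would not be greatly lowered. The forecaster reasoned that a free energy barrier counted from two separate molecules would carry the full entropic cost of bringing them together. The forecaster pictured forming bonds that would stay long relative to their final values and a ring that would be only partly closed. It concluded that the step would be exergonic and that its transition state would sit on the early side.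

The height comes next. Barriers are counted from the separated molecules; unless something else is named they are given in free energy (low modes after Grimme, 1 atm), in the gas phase, at ωB97X-D/def2-TZVP//B3LYP-D3(BJ)/def2-SVP. The step as a whole comes with a reaction energy of -11.3 kcal/mol in free energy (low modes after Grimme, 1 atm) between the separate, relaxed molecules of the two sides at ωB97X-D/def2-TZVP//B3LYP-D3(BJ)/def2-SVP in the gas phase. The climb comes out as a barrier in free energy (low modes after Grimme, 1 atm) above the separated molecules at ωB97X-D/def2-TZVP//B3LYP-D3(BJ)/def2-SVP in the gas phase that comes to 23.7 kcal/mol. The blind forecast of 17.0 kcal/mol for the barrier in free energy (low modes after Grimme, 1 atm) above the separated molecules at ωB97X-D/def2-TZVP//B3LYP-D3(BJ)/def2-SVP in the gas phase was 6.7 kcal/mol too low.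

The optimised saddle point has a single imaginary frequency of 210i cm-1, and along the path the bonds change in one stage. The finished ring has O3-C5 at 1.40 Å at the product end of the path and C10-O1 at 1.39 Å. How long are the forming bonds at the saddle point? The calculation finds O3-C5 at 1.97 Å at the transition state. The forecast of 2.25 Å for O3-C5 was 0.28 Å too long. The other forming bond is C10-O1 at 2.15 Å. The forecast of 1.85 Å for C10-O1 was 0.30 Å too short. O3-C5 makes up 32% of the stretching of the two forming bonds in the imaginary mode, and C10-O1 makes up 68% of the stretching of the two forming bonds in the imaginary mode.

The frontier orbitals of the two partners come next. The gap from the HOMO of partner A to the LUMO of partner B at B3LYP-D3(BJ)/def2-SVP, 4.5 eV, is smaller than the gap from the HOMO of partner B to the LUMO of partner A at B3LYP-D3(BJ)/def2-SVP, 6.9 eV. Bond orders are Wiberg bond orders in the IAO basis and charges are IAO charges, at B3LYP-D3(BJ)/def2-SVP. Partner A has given up 0.11 e of charge at the transition state, and partner B has taken up 0.11 e of charge at the transition state.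

How far have the bonds come at the saddle point? The forming pair shows O3-C5 with a bond order of 0.29 at the transition state and C10-O1 with a bond order of 0.17. The framework of partner A shows C9-C7 with a bond order of 1.23, O3-C9 with a bond order of 1.55 and C7-C10 with a bond order of 1.41. The two remaining bonds show C5-O1 with a bond order of 1.65 and C10-O6 with a bond order of 2.10. In terms of progress, O3-C5 has covered 28% of the way to its product bond order, and C10-O1 has covered 17% of the way to its product bond order. On average the two forming bonds stand at 22% of their change in bond order, and the calculation gives a synchronicity of 0.77 at the transition state. The blind forecast that the transition state would be early holds: the saddle point is early.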